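`Fc1ccccc1[C:9]([O:3][CH2:1][C:4]#[CH:8])=[CH2:2]`

The ring of atoms in which the bonds change has six members at the saddle point, C2, C9, O3, C1, C4 and C8, and all six carry their labels in the reaction as drawn: `Fc1ccccc1[C:9]([O:3][CH2:1][C:4]#[CH:8])=[CH2:2]>>Fc1ccccc1[C:9](=[O:3])[CH2:2][CH:8]=[C:4]=[CH2:1]`. As drawn, from left to right, this step is a propargyl Claisen-type [3,3]-sigmatropic rearrangement to an allene.

The reactant is an ether whose oxygen, O3, joins two carbon fragments. On one side O3 is bonded to C9, a vinylic carbon that carries a terminal methylene group, C2, through a double bond. C9 also carries the aromatic ring, which stands outside the six reacting atoms and bears fluorine on the carbon next to its point of attachment to C9. On the other side O3 is bonded to C1, a methylene carbon with two hydrogens. C1 is bonded to C4, one end of a carbon-carbon triple bond, and the other end of that triple bond, C8, is a terminal alkyne carbon with one hydrogen. Read along the atoms, C2, C9, O3, C1, C4 and C8 make an open chain, with C2 and C8 at its two ends.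

One bond forms and one breaks. C2-C8 forms, a new carbon-carbon bond joining the two ends of that chain, and O3-C1 breaks. Four further bonds change their order. C9-O3 rises to a double bond and C2-C9 drops to a single bond. C1-C4 rises to a double bond and C4-C8 drops to a double bond. Every hydrogen stays on its carbon.

The product is an aryl ketone with an allene on its side chain: C9 bears O3 as a carbonyl oxygen, C2 is a methylene group linking C9 to C8, and C4 is the central allene carbon between C8, with its one hydrogen, and the terminal methylene group C1.

Both barriers count from the reactant at its lowest located minimum, at B3LYP-D3(BJ)/def2-SVP in the gas phase, with geometries and harmonic frequencies of that level; in this class one molecule passes through the saddle point. The energy that vibrations keep at absolute zero, the zero-point energy, differs between starting point and saddle point: that difference is added. A correction of -1.1 kcal/mol leads from 23.3 kcal/mol in electronic energy to 22.2 kcal/mol with zero-point energy. 177 reactions counted for the class: a median correction of -1.8 kcal/mol, four in five between -2.0 kcal/mol and -1.1 kcal/mol. A margin of 0.7 kcal/mol around the electronic barrier less 1.8 kcal/mol took in at least four in five of these reactions: keep it for a further reaction. Here: 23.3 kcal/mol less 1.8 kcal/mol leaves 21.5 kcal/mol, against 22.2 kcal/mol computed: 0.7 kcal/mol apart, inside the margin.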